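Which bonds have to be made and broken in `C[C:1](C)=[S+:2][O-:3].C[C:8]#[C:4]c1ccc(F)cc1>>C[C:1]1(C)[S:2][O:3][C:4](c2ccc(F)cc2)=[C:8]1C`? You can read that off the two structures before any calculation. Two bonds form: C1-C8, which joins the carbon with the two methyl groups to the alkyne carbon with one methyl group, and O3-C4, which joins the oxygen to the alkyne carbon that carries the fluorophenyl ring. No bond breaks as drawn. C1-S2 drops to a single bond, and C8-C4 drops to a double bond.

What are you starting from? On the left, C1 carries two methyl groups and a double bond to S2. S2 bears a formal plus charge, and O3, singly bonded to S2, bears a formal minus charge. That gives you a chain of three atoms, C1, S2 and O3, with two free ends, C1 and O3. On the right, C8 carries a methyl group, C4 carries the fluorophenyl ring, and a triple bond joins them.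

What do you get when each end of the chain takes one alkyne carbon? A ring closes. Walk round it: C1, S2, O3, C4, C8 and back to C1, five atoms, with sulfur and oxygen neighbours. Now check the atoms one at a time. C1 ends up with four single bonds: two to methyl groups, one to S2 and one to C8. C4 has a double bond to C8, a single bond to O3 and one to the fluorophenyl ring. C8 has that same double bond, a single bond to C1 and its methyl group. In the product S2 and O3 carry no formal charge. At the saddle point of this step, the reacting atoms C1, S2, O3, C4 and C8 form a ring of five atoms.

No structure was relaxed in a solvent: each number there rests on single points at the gas-phase geometries and is set against the gas phase; energies are electronic, at B3LYP-D3(BJ)/def2-SVP, the barrier counted from the complex of the two partners; 0.5 kcal/mol or less counts as about the same. For this step the calculation finds a barrier of 25.4 kcal/mol in the gas phase. Acetonitrile raises the barrier by 1.4 kcal/mol in the conductor-like model and raises it by 1.2 kcal/mol in SMD. Toluene raises the barrier by 0.8 kcal/mol in the conductor-like model and raises it by 0.7 kcal/mol in SMD. Acetonitrile leaves the barrier 0.6 kcal/mol above where toluene leaves it, both in the conductor-like model. By charge is meant the IAO charge. The labelled atoms as drawn are C1, S2 and O3 of the three-atom chain and C8 and C4 of the alkyne: at them C1-C8 and O3-C4 form, C1-S2 drops to a single bond, C8-C4 drops to a double bond, and S2-O3 is drawn single on both sides. The labelled atoms bear 0.37 e less charge, whatever its sign, at the transition state than at the reactant end of the path. Of every 100 steps computed alike whose labelled atoms bear over 0.10 e less charge, signs aside, at the transition state, acetonitrile in the conductor-like model lowers the barrier in 31, leaves it about the same in 35 and raises it in 34: this step is one of the 34 with the higher barrier; in SMD acetonitrile raises this step's barrier. Oxidised sulfur needs a larger basis than def2-SVP. This step's gas-phase barrier is better taken from ωB97M-V/def2-TZVP, which on the same geometries gives 32.4 kcal/mol.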